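`CCCC1C[O:7][CH2:5]1>>CCC[C@H]1C[O+:7]=[C-:5]1.[H][H]` shows a four-membered cyclic ether that carries a propyl group on the ring carbon opposite the oxygen. One of the two methylene groups next to the ring oxygen gives up both of its hydrogens: C5-H5a breaks, C5-H5b breaks, and H5a-H5b forms, which sets free a molecule of dihydrogen. The ring product is drawn with a positive formal charge on oxygen and a negative one on the bare carbon. In the calculation, where the path ends, the product molecules lie side by side in one complex.

The Wiberg bond orders (IAO basis, at B3LYP-D3(BJ)/def2-SVP) of the bonds that change, each at the reactant end of the path, at the transition state and at the product end: H5a-H5b 0.00, 0.36, 0.98; C5-H5a 0.95, 0.59, 0.02; C5-H5b 0.95, 0.49, 0.02; C5-O7 0.96, 1.22, 1.45. A synchronicity of 1 would mean that the bonds that form or break (H5a-H5b, C5-H5a and C5-H5b) have all gone through the same share of their change in bond order at the transition state; it is 0.91, and the bonds that only change their order are not counted in it. H5a-H5b makes up 43% of the stretching of the three forming and breaking bonds in the transition state's imaginary mode (972i cm-1): the largest share.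

The IAO charges on the named atoms, at B3LYP-D3(BJ)/def2-SVP, in e, again at the reactant end of the path, the transition state and the product end: O7 -0.42, -0.30, -0.23; C5 -0.03, -0.01, -0.02; H5a 0.12, 0.15, 0.01; H5b 0.11, -0.11, -0.03. H5b is one of the two hydrogens of the ring methylene group beside the oxygen, and it ends in the dihydrogen molecule; among the named atoms H5b has become more negative by 0.22 e on the way to the transition state, more than any other. O7 is the ring oxygen, bonded on one side to the carbon that gives up its hydrogens and on the other to the untouched methylene group of the ring; on the way to the transition state O7 has become more positive by 0.12 e: the largest such shift among the named atoms. The Wiberg orders of an atom's own changing bonds, summed at the reactant end of the path, then at the transition state, then at the product end: H5b (H5a-H5b and C5-H5b): 0.95, 0.85, 1.00, with its lowest value at the transition state. For the departure of dihydrogen from the single ring carbon C5 the calculation gives a 90.1 kcal/mol barrier in electronic energy above the minimum at the reactant end of the path at ωB97M-V/def2-TZVP//B3LYP-D3(BJ)/def2-SVP in the gas phase.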